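Begin with the nitrone `C1C[N+:1]([O-:5])=[CH:6]C1`. It is a ring of five atoms in which N1 carries a formal positive charge and the oxygen O5 a formal negative one. N1 is double-bonded to C6, which bears one hydrogen and is joined to a ring methylene. O5 is bonded to N1 alone.

The partner is `N#CC[C:7]#[CH:9]`. Its triple bond runs between C7 and C9. C9 is terminal and bears a hydrogen. C7 bears the cyanomethyl group, with a methylene carbon between C7 and the cyano group.

Which alkyne carbon goes to which end of the nitrone? Two ways exist, and on each of them two bonds form. One is the substituted carbon at oxygen path, `C1C[N+:1]([O-:5])=[CH:6]C1.N#CC[C:7]#[CH:9]>>N#CC[C:7]1=[CH:9][C@H:6]2CCC[N:1]2[O:5]1`, in which C6-C9 and O5-C7 form. The other is the substituted carbon at carbon path, `C1C[N+:1]([O-:5])=[CH:6]C1.N#CC[C:7]#[CH:9]>>N#CC[C:7]1=[CH:9][O:5][N:1]2CCC[C@@H:6]21`, in which C6-C7 and O5-C9 form. On either path C6-N1 drops to a single bond, and the triple bond between C7 and C9 becomes a double bond. The formal charges on N1 and O5 are gone in the products. Each product has a new ring of N1, O5, C6, C7 and C9. The cyanomethyl group stands on the carbon bonded to O5 in one product and on the carbon bonded to C6 in the other.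

What might the structures alone suggest? The forecaster reasoned that the saturated carbon next to the triple bond would leave the cyano group polarising it only mildly. The forecaster expected that C6 would bond to the terminal C9, where no substituent would stand in the way. The forecaster expected that O5 would attach comfortably to the substituted C7. The forecaster argued that a bond from C6 to C7 would bring the cyanomethyl group close to the ring of the nitrone. The forecaster judged that the substituted carbon at oxygen path would have the lower barrier. The forecaster reasoned that the cyanomethyl group was a weak perturbation and that the gap between the barriers would not be large.

What follows is electronic energy at ωB97M-V/def2-TZVP on geometries from B3LYP-D3(BJ)/def2-SVP in the gas phase, with each barrier counted from the separated molecules, wherever nothing else is named. Turning to the order of the two barriers, the blind forecast that the substituted carbon at oxygen path would have the lower barrier holds: the barrier in electronic energy above the separated molecules at ωB97M-V/def2-TZVP//B3LYP-D3(BJ)/def2-SVP in the gas phase on the substituted carbon at carbon path, 11.0 kcal/mol, is higher than that on the substituted carbon at oxygen path, 8.7 kcal/mol. The blind forecast of 2.0 kcal/mol for the gap by which the substituted carbon at oxygen path would lie below the other, both barriers taken in electronic energy above the separated molecules at ωB97M-V/def2-TZVP//B3LYP-D3(BJ)/def2-SVP in the gas phase, came out 0.3 kcal/mol too small, which counts as a hit.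

Set side by side in the calculation, the barrier in electronic energy above the separated molecules at ωB97M-V/def2-TZVP//B3LYP-D3(BJ)/def2-SVP in the gas phase of the substituted carbon at oxygen path lies 2.3 kcal/mol below that of the substituted carbon at carbon path. The substituted carbon at oxygen path is favoured over the substituted carbon at carbon path, of the paths computed.

How far have the new bonds come at each saddle point? At the transition state the reacting atoms of each path form a ring of five atoms. Bond orders are Wiberg bond orders in the IAO basis, at B3LYP-D3(BJ)/def2-SVP. Start with the path that puts the substituted carbon at oxygen: C6-C9 stands at 34% of its change in bond order at the transition state of the substituted carbon at oxygen path, and O5-C7 stands at 30% of its change in bond order. The same saddle point shows a synchronicity of 0.93 at the transition state of the substituted carbon at oxygen path.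

Now the path that puts the substituted carbon at carbon: C6-C7 stands at 32% of its change in bond order at the transition state of the substituted carbon at carbon path, and O5-C9 stands at 31% of its change in bond order. C6-C7 and O5-C9 are about equally far along at the transition state of the substituted carbon at carbon path. This saddle point shows a synchronicity of 0.99 at the transition state of the substituted carbon at carbon path.

Do the two saddle points stand at different points along their paths? The mean share of their change in bond order that the two forming bonds have made at the transition state of the substituted carbon at carbon path, 32%, and that at the transition state of the substituted carbon at oxygen path, 32%, are about the same. The transition state is early in both paths.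

And how evenly do the two new bonds share the change on each path? The synchronicity at the transition state of the substituted carbon at oxygen path, 0.93, is smaller than that at the transition state of the substituted carbon at carbon path, 0.99.

What lies at the far end, in the products? The reaction energy in electronic energy between the separate, relaxed molecules of the two sides at ωB97M-V/def2-TZVP//B3LYP-D3(BJ)/def2-SVP in the gas phase on the substituted carbon at oxygen path, -54.5 kcal/mol, is lower than that on the substituted carbon at carbon path, -52.4 kcal/mol.

How do the barriers read on the method of the geometries? The barrier in electronic energy above the separated molecules at B3LYP-D3(BJ)/def2-SVP in the gas phase on the substituted carbon at oxygen path, 4.3 kcal/mol, is lower than that on the substituted carbon at carbon path, 5.9 kcal/mol.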